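Take the reaction as drawn: `C[C:4]1=[CH:7][CH2:5][CH2:1][CH:13]=[C:2]1c1ccncc1.[CH:10]#[CH:6]>>C[c:4]1[cH:7][cH:5][cH:1][cH:13][c:2]1-c1ccncc1.[CH2:10]=[CH2:6]`. As drawn, from left to right, this step is a transfer of two hydrogens from a cyclohexadiene to an alkyne, drawn as one step. What sits at the reacting atoms? In the ring they are two neighbouring methylene carbons, C5 and C1, and the hydrogens to watch are H5 on C5 and H1 on C1. Next to C5 stands C7, a ring carbon with one hydrogen, double-bonded to C4, and C4 bears the methyl group. Next to C1 stands C13, also with one hydrogen, double-bonded to C2, and C2 bears a pyridine ring, attached through the carbon opposite its nitrogen. You can walk the six ring atoms as C4, C7, C5, C1, C13, C2 and back to C4. And the other molecule? It is acetylene, with C10 triple-bonded to C6 and one hydrogen on each carbon. Which bonds change? In the ring, H5-C5 breaks and C1-H1 breaks. On the alkyne, H5-C10 forms and H1-C6 forms. What is new in the products? The cyclohexadiene has become a benzene ring, in which C5 and C1 each bear one hydrogen. In that ring C5-C1, C5-C7, C1-C13 and C2-C4 gain double-bond character, while C13-C2 and C4-C7 give up part of theirs. The alkyne has become ethylene, with C10-C6 now a double bond and two hydrogens on each of its carbons. On geometries from B3LYP-D3(BJ)/def2-SVP throughout: electronic energies in the gas phase, with barriers from the separated molecules. This step's barrier reads 23.3 kcal/mol at B3LYP-D3(BJ)/def2-SVP and 34.2 kcal/mol at ωB97M-V/def2-TZVP, a move by +10.9 kcal/mol. Computed alike, 46 steps of its class show a median move of +11.0 kcal/mol; eight of ten are found in the span from +10.8 kcal/mol to +11.4 kcal/mol: this step lies inside that span. On a next step computed alike the B3LYP-D3(BJ)/def2-SVP barrier and the class's median together estimate the barrier that ωB97M-V/def2-TZVP would give, allowance 0.4 kcal/mol: it held in eight of ten or more of these steps. Left as it stands, this step's 23.3 kcal/mol at B3LYP-D3(BJ)/def2-SVP lies 10.9 kcal/mol from its barrier at ωB97M-V/def2-TZVP; the median puts the sum at 34.3 kcal/mol, a distance of 0.1 kcal/mol: within the allowance. The 46 steps counted include this step.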